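A: Look at the ends of the chain in `C/[N:6]=[CH:9]/[CH-:2][N+:8]#[C:3]c1ccc(F)cc1>>C[n:6]1[cH:9][cH:2][n:8][c:3]1-c1ccc(F)cc1`: a methyl group sits on N6 and a fluorophenyl ring on C3. N8 stands next to C3 with the formal positive charge, and C2, next to N8, carries the formal negative one.

B: What is the step?

A: As drawn, from left to right, this step is a ring closure of a C-imidoyl nitrile ylide to an imidazole.

B: Which bonds change?

A: C3-N6 forms, and that new bond closes the ring. C2-C9 gains double-bond character, C3-N8 drops from a triple to a double bond and C9-N6 drops to a single bond. The imidazole as drawn has five ring atoms.

B: Where was the geometry found?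

A: The saddle point and the minima on both sides were optimised at B3LYP-D3(BJ)/def2-SVP. Each other level is a single point on those geometries.

B: How high is the barrier to closing C3-N6, and how far does the number differ from level to level?

A: Unless something else is named, an energy here is an electronic energy at B3LYP-D3(BJ)/def2-SVP in the gas phase and a barrier is counted from the minimum at the reactant end of the path. The calculation gives the step a barrier that comes to 2.6 kcal/mol above the minimum at the reactant end of the path, in electronic energy at B3LYP-D3(BJ)/def2-SVP in the gas phase.

B: Same functional, another basis set?

A: That level yields a barrier that comes to 2.9 kcal/mol above the minimum at the reactant end of the path, in electronic energy at B3LYP-D3(BJ)/def2-TZVP//B3LYP-D3(BJ)/def2-SVP in the gas phase.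

B: And the two other levels?

A: One of them comes out with a barrier that comes to 3.0 kcal/mol above the minimum at the reactant end of the path, in electronic energy at M06-2X/6-31G(d)//B3LYP-D3(BJ)/def2-SVP in the gas phase. The remaining one has a barrier that comes to 3.2 kcal/mol above the minimum at the reactant end of the path, in electronic energy at ωB97X-D/def2-SVP//B3LYP-D3(BJ)/def2-SVP in the gas phase.

B: Now the reaction energies, in the same order of levels.

A: The ring closure starts with a reaction energy of -58.3 kcal/mol between the minima at the two ends of the path, in electronic energy at B3LYP-D3(BJ)/def2-SVP in the gas phase. Next comes a reaction energy of -55.5 kcal/mol between the minima at the two ends of the path, in electronic energy at B3LYP-D3(BJ)/def2-TZVP//B3LYP-D3(BJ)/def2-SVP in the gas phase. Then there is a reaction energy of -66.5 kcal/mol between the minima at the two ends of the path, in electronic energy at M06-2X/6-31G(d)//B3LYP-D3(BJ)/def2-SVP in the gas phase. The series ends with a reaction energy of -67.1 kcal/mol between the minima at the two ends of the path, in electronic energy at ωB97X-D/def2-SVP//B3LYP-D3(BJ)/def2-SVP in the gas phase.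

B: What are the shifts of the barrier against the geometry's own level?

A: Going from B3LYP-D3(BJ)/def2-SVP to B3LYP-D3(BJ)/def2-TZVP//B3LYP-D3(BJ)/def2-SVP, in electronic energy in the gas phase, moves the barrier, counted from the minimum at the reactant end of the path, by 0.3 kcal/mol: the two values count as about the same.

B: The next level?

A: Going from B3LYP-D3(BJ)/def2-SVP to M06-2X/6-31G(d)//B3LYP-D3(BJ)/def2-SVP, in electronic energy in the gas phase, moves the barrier, counted from the minimum at the reactant end of the path, by 0.4 kcal/mol: the two values count as about the same.

B: And the remaining one?

A: Going from B3LYP-D3(BJ)/def2-SVP to ωB97X-D/def2-SVP//B3LYP-D3(BJ)/def2-SVP, in electronic energy in the gas phase, moves the barrier, counted from the minimum at the reactant end of the path, by 0.6 kcal/mol: the two values count as about the same. Outside that comparison, ωB97M-V/def2-TZVP, which benchmarks usually find more accurate, gives this step a reaction energy of -65.8 kcal/mol on the same geometries.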